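Student: What has to happen when the substrate meets the phthalimide oxyl, and how costly is it?

Tutor: Look at the bonds in `N(=C1\c2ccccc2/C(=N/[C@H]2[CH2:6]CC(NC2=O)=O)N1)/[H].c12ccccc1C([N:1](C2=O)[O:3])=O>>[C@@H]1([CH:6]CC(NC1=O)=O)/N=C1\N/C(c2ccccc21)=N\[H].[OH:3][N:1]1C(c2ccccc2C1=O)=O`: H6-O3 forms and C6-H6 breaks. H6 is one of the two hydrogens on C6, a member of the six-membered ring that holds two carbonyl groups and a ring nitrogen. On one side C6 is bonded to a ring methylene group. On the other side it is bonded to the ring carbon that carries the imine nitrogen. That nitrogen is doubly bonded to a carbon of a five-membered ring fused to a benzene ring. On the other partner, O3 sits on N1, and N1 stands between the two carbonyl carbons of a five-membered ring, also fused to a benzene ring. In the product, C6 keeps one hydrogen and is a radical centre, while O3 carries the former H6. The drawing shows a hydrogen atom transfer to the phthalimide N-oxyl radical.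

Now let us put the open questions. At the saddle point, how far apart are C6 and H6, and how far apart are H6 and O3? What happens at N1-O3, the bond to the oxygen that receives H6? How high does the barrier lie, and where does the step come out?

The calculation finds 1.17 Å for H6-O3 and 1.37 Å for C6-H6 in the transition state. Set beside those lengths are C6-H6 measuring 1.09 Å at the path's reactant end and H6-O3 measuring 0.97 Å at the path's product end. Next to the reacting oxygen, the computed structures have N1-O3 at 1.25 Å in the path's first minimum, N1-O3 measuring 1.33 Å in the transition structure and N1-O3 measuring 1.37 Å at the product end of the path.

Now for the cost. Here, energies are gas-phase electronic energy, measured from the complex of both partners. The origin of the geometries and energies is OrbMol v2 (a neural network potential). The potential stands in for ωB97M-V with def2-TZVPD. Electronic energies were corrected by a small network trained on related steps at the potential's target DFT level. This step carries a barrier that comes to 30.7 kcal/mol. Its products come with a 22.5 kcal/mol reaction energy, from the first minimum to the last, where the products remain together as one complex. Only one starting conformer and arrangement of the partners was followed. Zero-point energy is missing from the electronic energies, and a hydrogen moves in this step.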